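In `Cc1cc[c:6]([O:3]/[CH:5]=[N:7]/c2ccccc2)cc1>>Cc1cc[c:6]([N:7](c2ccccc2)[CH:5]=[O:3])cc1`, the bond to be made is C6-N7 and the bond to be broken is C6-O3. As drawn, from left to right, this step is a Chapman rearrangement. The reactant, `Cc1cc[c:6]([O:3]/[CH:5]=[N:7]/c2ccccc2)cc1`, is an aryl formimidate: C5 carries one hydrogen, a single bond to O3 and a double bond to N7. O3 joins C5 to C6, a carbon of a benzene ring that bears a methyl group para to C6. N7 carries a phenyl group, and in the reactant it is bonded to two carbons, C5 and the ring carbon of that phenyl group. The ring positions ortho to C6 carry only hydrogen, as do those ortho to N7 on the phenyl group. C6 passes from O3 to N7, two atoms that share C5 as a neighbour in the reactant. With that change, O3-C5 rises to a double bond and C5-N7 drops to a single bond. The product, `Cc1cc[c:6]([N:7]([CH:5]=[O:3])c2ccccc2)cc1`, is a formamide: N7 is bonded to three carbons, namely C5, C6 and the phenyl ring carbon, and C5 forms a formyl group with O3. O3, bonded to C6 and C5 in the reactant, has C5 as its sole partner in the product. The structures are the gas-phase ones throughout, and a solvent model is laid on them in single-point calculations; each barrier stands above the reactant at its lowest located minimum; the barriers told here are electronic energies, all at B3LYP-D3(BJ)/def2-SVP. From the gas phase to a conductor-like polarizable continuum model of acetonitrile this step's barrier goes from 45.3 kcal/mol to 43.2 kcal/mol; that makes a shift of -2.1 kcal/mol. Taking the 151 counted steps of the class together, this change of medium moves the barrier by -2.1 kcal/mol in the median; -3.5 kcal/mol to -1.1 kcal/mol covers eight of ten steps; this step belongs to those counted and lies within that span. For a further step that belongs to this class, its barrier in the gas phase less 2.1 kcal/mol stands for the one in the conductor-like model of acetonitrile; the margin that goes with the estimate is 1.4 kcal/mol, the farthest that the span runs from its median; that margin is on the change of medium alone; with 1.4 kcal/mol of margin on 2.1 kcal/mol, eight cases of ten share the sign of the shift, while its size runs from -3.5 kcal/mol to -1.1 kcal/mol. For the step at hand, 45.3 kcal/mol less 2.1 kcal/mol gives 43.2 kcal/mol, the very value computed in the conductor-like model of acetonitrile, to the tenth; the barrier in the gas phase, left as it is, lies 2.1 kcal/mol from the value computed in the conductor-like model of acetonitrile.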